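Question: in the step `[CH:3]#[N+:1][NH-:4].CC[C:2](C(=O)OC)=[CH2:8]>>CC[C@@:2]1(C(=O)OC)[CH:3]=[N:1][NH:4][CH2:8]1`, which bonds change between the labelled atoms, what barrier does the step have in two kinds of calculation, and what is to be allowed for on a next step of its class?

The step drawn here, read from left to right, is a 1,3-dipolar cycloaddition of a nitrile imine to an alkene.

Two bonds have to be made, C3-C2 and N4-C8, and none has to be broken outright. C2-C8 drops to a single bond, and C3-N1 drops from a triple to a double bond.

The nitrile imine `[CH:3]#[N+:1][NH-:4]` is a chain of three heavy atoms, C3, N1 and N4. C3 bears one hydrogen and is triple-bonded to N1, which carries a positive formal charge. N4 carries a negative formal charge and one hydrogen. No further group stands on this chain.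

The alkene `[CH2:8]=[C:2](CC)C(=O)OC` has two different ends. C2 bears an ethyl group and a methyl ester group and has no hydrogen, while C8 is a methylene end with two hydrogens. The carbon end of the nitrile imine, C3, meets the substituted alkene carbon C2, and the nitrogen end, N4, meets the methylene end C8.

At the saddle point the reacting atoms form a ring of five atoms, and the ester carbonyl group is s-cis to the reacting C2-C8 double bond.

The product `CC[C@@:2]1(C(=O)OC)[CH:3]=[N:1][NH:4][CH2:8]1` has a new five-membered ring and carries no formal charges. C2 is now a stereocentre bearing the ethyl group, the ester group, C3 and C8, and it is drawn as one enantiomer. C3 and N4 each keep their hydrogen.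

On geometries from B3LYP-D3(BJ)/def2-SVP throughout: electronic energies in the gas phase, with barriers from the separated molecules.

Between B3LYP-D3(BJ)/def2-SVP and ωB97M-V/def2-TZVP this step's barrier moves by +3.3 kcal/mol: from 2.2 kcal/mol to 5.5 kcal/mol.

The 173 steps of its class computed alike show +3.7 kcal/mol in the median for that change, eight of ten between +3.0 kcal/mol and +5.3 kcal/mol: this step lies inside that span.

Add the class's median to a barrier at B3LYP-D3(BJ)/def2-SVP: in eight of ten or more of these steps the sum lay within 1.6 kcal/mol of the barrier at ωB97M-V/def2-TZVP; on a next step of the class allow for as much.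

This step's own sum, 5.9 kcal/mol, misses its barrier at ωB97M-V/def2-TZVP by 0.4 kcal/mol: within the allowance.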